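What does it take to run `C1C[C@H]([C@H:6]([OH:7])[CH3:1])O1>>[CH4:1].C1C[C@H]([CH:6]=[O:7])O1`, and how high is its barrier?

Start with the bonds: C1-H7 has to form, while O7-H7 and C1-C6 have to break. In this step, as in every member of its class, a carbon-hydrogen bond forms, a carbon-carbon bond breaks, a hydrogen-oxygen bond breaks and a carbon-oxygen single bond becomes a double bond; the members are steps that start from one molecule, all from two public data sets and recomputed here. In the steps of one class the same bonds change and the same ones share an atom; the members have at most 10 non-hydrogen atoms.

Look at the one molecule that goes in. It is an alcohol built on an oxetane, a saturated ring of three carbons and one oxygen. The ring carbon next to the ring oxygen carries the side chain. In that side chain, C6 bears four different neighbours: the hydroxyl oxygen O7, the methyl carbon C1, one hydrogen and the ring carbon, and it is a stereocentre as drawn. C1 has three hydrogens and C6 as its neighbours. O7 has C6 and H7 as its neighbours. No atom in the drawing carries a formal charge.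

H7 is the atom that changes partner, from O7 to C1, and C1 parts from C6 in the same step. At the saddle point, C1, C6, O7 and H7 form a ring of four atoms.

Two molecules come out. C1, now with four hydrogens, is the carbon of methane, `C`. The other molecule is the aldehyde `[O:7]=[CH:6][C@H]1CCO1`: C6-O7 rises to a double bond, O7 bears no hydrogen, and C6 is a stereocentre no longer.

B3LYP-D3(BJ)/def2-SVP, gas phase, for energies, geometries and harmonic frequencies alike; in this class one molecule passes through the saddle point, and both barriers count from the minimum at the reactant end of the path. The zero-point energy is the vibrational energy left at absolute zero; the saddle point's share less the starting point's is added to the electronic barrier. The electronic barrier of this step, 89.8 kcal/mol, becomes 84.1 kcal/mol with zero-point energy: the correction amounts to -5.7 kcal/mol. Counted over 191 of the class's steps, the correction has a median of -4.9 kcal/mol; the middle four fifths reach from -5.7 kcal/mol to -3.9 kcal/mol; the step told here lies at the lower end of that range. With only the electronic barrier of a further step in hand: take off 4.9 kcal/mol, keep 1.0 kcal/mol as margin; at least four of five counted steps lay inside. The rule's answer for this step is 84.9 kcal/mol, the calculated barrier 84.1 kcal/mol; they part by 0.8 kcal/mol: inside the margin.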